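On seeing `[H]/N=[C:3](/C/[CH:9]=[C:8](\C)O)[NH:5]O` and `[H]/N=[C:3]1/C[CH:9]1[C:8](C)(O)[NH:5]O`, the forecaster thought of a migration of the hydroxyamino nitrogen joined to a ring closure. The drawn structures show what has to happen. C3-C9 forms and closes a three-membered carbon ring. N5-C8 forms, while N5-C3 breaks, so the hydroxyamino group moves from the amidine carbon to the carbon that bears the hydroxyl and methyl groups. C3 keeps its double bond to the imine nitrogen on both sides of the arrow.

The forecaster reasoned that several costs would come at once. It thought that building the small ring would be costly, and it thought that N5 would give up its conjugation with the imine on leaving C3. The forecaster argued that the enol double bond would have to be given up as well. The chain was expected to have trouble bringing C9 toward C3 while keeping C8 within reach of N5. Some help was expected from the hydroxyl oxygen, which should steady positive character on C8 as N5 arrives. The imine nitrogen was thought to take up electron density as N5 departs. From this balance the forecaster concluded that the climb would be costly.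

On the place of the saddle point along the path, the forecaster judged that the product would be the less stable end. It reasoned that the three bond changes would run evenly, so it expected a central transition state. Of the two new bonds, C3-C9 was expected to be the longer at the saddle point, and N5-C8 was expected to be somewhat shorter.

The geometry comes before the energy. At the saddle point the reacting atoms form a ring of four atoms, and the optimised structure has C3-C9 at 1.86 Å at the transition state. The forecast of 2.15 Å for C3-C9 came out 0.29 Å too long. The second new contact appears with N5-C8 at 1.56 Å. For this nitrogen-carbon distance, the forecast of 2.05 Å for N5-C8 came out 0.49 Å too long. The departing bond stands with N5-C3 at 1.74 Å, against N5-C3 at 1.39 Å at the reactant end of the path.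

How much bonding these distances carry needs a definition: the charges are IAO charges and the bond orders are of Wiberg's kind, in the IAO basis, at B3LYP-D3(BJ)/def2-SVP. On that scale, C3-C9 has covered 53% of the way to its product bond order at the transition state, and N5-C8 has covered 83% of the way to its product bond order. For the bond that opens, N5-C3 has covered 51% of the way to its product bond order. The bond changes thus run less evenly than forecast, with N5-C8 ahead of the others. On average the three forming and breaking bonds stand at 62% of their change in bond order. The blind forecast that the transition state would be central does not hold: this is a late transition state.

What remains is the height of the saddle point. By convention, energies are given in electronic energy at ωB97M-V/def2-TZVP//B3LYP-D3(BJ)/def2-SVP in the gas phase, unless something else is named, and a barrier is counted from the minimum at the reactant end of the path. The product end lies at a reaction energy of 24.4 kcal/mol in electronic energy between the minima at the two ends of the path at ωB97M-V/def2-TZVP//B3LYP-D3(BJ)/def2-SVP in the gas phase. For the climb itself the calculation finds a barrier in electronic energy above the minimum at the reactant end of the path at ωB97M-V/def2-TZVP//B3LYP-D3(BJ)/def2-SVP in the gas phase that comes to 69.3 kcal/mol. The blind forecast of 44.0 kcal/mol for the barrier in electronic energy above the minimum at the reactant end of the path at ωB97M-V/def2-TZVP//B3LYP-D3(BJ)/def2-SVP in the gas phase came out 25.3 kcal/mol too low.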